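What does this four-membered sulfur ring turn into when it opens, and what can its barrier teach me about a further step of the same kind?

Take the groups at the reacting atoms straight from the drawing: `C[C@H:7]1[S:9][CH:6]=[C:8]1Oc1ccccc1>>C/[CH:7]=[C:8](\Oc1ccccc1)[CH:6]=[S:9]`. As drawn, from left to right, this step is a four-electron ring opening of a 2H-thiete.

The reactant is a four-membered ring of S9, C6, C8 and C7, with its one double bond between C6 and C8. C7 carries a methyl group and one hydrogen, and it is a stereocentre as drawn. C8 carries a phenoxy group through its oxygen, and C6 carries one hydrogen. S9 has no group of its own, only its two ring bonds to C6 and C7. The product is an open chain, a thioaldehyde with S9 at its end. S9-C7 breaks, the one ring bond that is lost. S9-C6 rises to a double bond, C8-C7 rises to a double bond, and C6-C8 drops to a single bond. The product has no stereocentre at C7, and its double bond between C7 and C8 is drawn with the methyl group and the phenoxy group on the same side.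

Barriers are told in electronic energy, at B3LYP-D3(BJ)/def2-SVP; the geometries are those optimised in the gas phase, and a solvent model enters by single-point energies on them; the zero of every barrier is the reactant at its lowest located minimum. From the gas phase to a conductor-like polarizable continuum model of toluene this step's barrier goes from 21.3 kcal/mol to 20.8 kcal/mol: the change of medium shifts the barrier by -0.5 kcal/mol. Looking at all 106 counted steps of this class, the shift of the barrier has -0.6 kcal/mol as its median and -1.1 kcal/mol to -0.1 kcal/mol as the span of eight in ten; this step belongs to those counted and lies within that span. Should a further step of the class come up, the class's rule gives that step's barrier in the conductor-like model of toluene as the one in the gas phase less 0.6 kcal/mol; the margin that goes with the estimate is 0.5 kcal/mol, the farthest that the span runs from its median; the margin tells how well the one medium's barrier can stand in for the other's, nothing on the continuum model's accuracy; more than half of the median shift is margin here (0.5 kcal/mol of 0.6 kcal/mol): the direction carries to a further step, the size much less so. Taking this step as the case, 21.3 kcal/mol less 0.6 kcal/mol is 20.7 kcal/mol, beside 20.8 kcal/mol computed in the conductor-like model of toluene; the two lie 0.1 kcal/mol apart, inside the margin; had nothing been taken off, 0.5 kcal/mol would lie between the two.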